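What barrier and what transition state belong to the step `C[C:9](=[O:7])[N:5](c1ccncc1)[SiH3:4]>>C/[C:9]([O:7][SiH3:4])=[N:5]\c1ccncc1`? The forecaster could see the structures, the bonds that change, the level, the medium and what was asked, and it could see no number of the calculation. In the reactant, Si4 is bonded to N5, which also carries a pyridine ring and the carbonyl carbon C9. C9 bears a methyl group and is double-bonded to O7. In the product, Si4 is bonded to O7, C9 still bears the methyl group, and N5 is double-bonded to C9 and still carries the ring. Si4-O7 forms and Si4-N5 breaks. N5-C9 rises to a double bond and C9-O7 drops to a single bond.

As drawn, from left to right, this step is a 1,3-shift of a silyl group from nitrogen to oxygen.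

The forecaster reasoned that silicon would tolerate five-coordination well. It pictured the silicon held between both donor atoms at once. It argued that the pyridine ring on N5 would draw electron density from the nitrogen and weaken the Si4-N5 bond. The forecaster judged that the oxygen would be a good, hard partner for silicon. A silyl group with only hydrogens on it should offer little resistance to the new bond. Both effects should make the product side attractive and lower the cost of reaching the transition state. Partial cleavage of a strong silicon-nitrogen bond would still have to be paid for. The forecaster concluded that the barrier would come from that balance. The silicon should sit roughly midway between the two heteroatoms at the transition state. Both bonds should be stretched by a similar fraction. The forecaster expected Si4-O7 to be somewhat shorter than Si4-N5 at that point since a normal silicon-oxygen distance was thought to be shorter than a silicon-nitrogen one. The forecaster concluded that comparable stretching would place the transition state centrally along the path.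

The calculation locates a saddle point with a single imaginary frequency of 275i cm-1, and the path runs in one stage. The level is ωB97M-V/def2-TZVP//B3LYP-D3(BJ)/def2-SVP in the gas phase and the energies are given in electronic energy, unless something else is named; a barrier is counted from the reactant at its lowest located minimum. The overall step comes with a reaction energy of -0.1 kcal/mol in electronic energy between the separate, relaxed molecules of the two sides at ωB97M-V/def2-TZVP//B3LYP-D3(BJ)/def2-SVP in the gas phase.

How high is the climb to the saddle point? With the saddle point and the minima on both sides kept as optimised at B3LYP-D3(BJ)/def2-SVP, the barrier in electronic energy above the reactant at its lowest located minimum in the gas phase comes to 11.6 kcal/mol at B3LYP-D3(BJ)/def2-SVP, 10.6 kcal/mol at M06-2X/6-31G(d), 10.9 kcal/mol at M06-2X/def2-TZVP, 11.0 kcal/mol at ωB97X-D/def2-TZVP and 10.2 kcal/mol at ωB97M-V/def2-TZVP. The blind forecast of 22.0 kcal/mol for the barrier in electronic energy above the reactant at its lowest located minimum at ωB97M-V/def2-TZVP//B3LYP-D3(BJ)/def2-SVP in the gas phase lies 11.8 kcal/mol over the calculated value.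

How long are the two changing bonds? On the nitrogen side, the optimised geometries have an Si4-N5 distance of 1.80 Å at the reactant end of the path and an Si4-N5 distance of 2.04 Å at the transition state. The forecast of 2.05 Å for Si4-N5 is 0.01 Å longer than the calculated value and counts as a hit. The oxygen side shows an Si4-O7 distance of 1.72 Å at the product end of the path and an Si4-O7 distance of 1.94 Å at the transition state. The forecast of 1.95 Å for Si4-O7 is 0.01 Å longer than the calculated value and counts as a hit.

What does the saddle point look like in its electrons? The bond orders are of Wiberg's kind, in the IAO basis and the charges are IAO charges, at B3LYP-D3(BJ)/def2-SVP. Silicon carries 0.75 e on Si4 at the reactant end of the path and 0.78 e on Si4 at the transition state. The nitrogen has -0.43 e on N5 at the reactant end of the path and -0.34 e on N5 at the transition state. The oxygen has -0.47 e on O7 at the reactant end of the path and -0.51 e on O7 at the transition state. The saddle point itself holds an Si4-O7 bond order of 0.44 and an Si4-N5 bond order of 0.45. In the amide unit it holds an N5-C9 bond order of 1.46 and a C9-O7 bond order of 1.34.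

How far has the step come at this point? Si4-O7 stands at 58% of its change in bond order, and Si4-N5 stands at 45% of its change in bond order. Turning to the vibration at the saddle point, of the stretching of the two forming and breaking bonds in the imaginary mode, Si4-O7 makes up 55%. Over both bonds, the two forming and breaking bonds have made 52% of their change in bond order on average at the transition state. The blind forecast that the transition state would be central holds: the saddle point is central.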